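In `[N-:3]=[N+:7]=[O:1].C[C:9]#[C:5]c1cccnc1>>C[c:9]1[n:3][n:7][o:1][c:5]1-c1cccnc1`, the alkyne carbon C9 bears a methyl group and the alkyne carbon C5 bears a pyridine ring, attached through a ring carbon that is separated from the ring nitrogen by one further carbon; the ring nitrogen stands three bonds from C5. The partner is nitrous oxide, an open chain of three atoms: terminal N3 carries a formal negative charge, central N7 a formal positive charge, and O1 closes the chain at the other end, double-bonded to N7. Neither end of this chain carries a substituent, so every group in the reaction stands on the alkyne. The two end atoms of the chain add across the triple bond: O1-C5 forms at the carbon with the pyridine ring, N3-C9 forms at the carbon with the methyl group, and no bond is broken outright. The product contains a new five-membered ring of O1, N7, N3, C9 and C5, in which the formal charges of N3 and N7 are gone, C5 bears O1 and C9 bears N3.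

Of this reaction's class 39 reactions are computed by us and summarised on a card (the numbers of one class's reactions, counted together); each is, as drawn, a 1,3-dipolar cycloaddition of nitrous oxide to an alkyne; without exception they pair nitrous oxide with a disubstituted alkyne. The setting: electronic energy, ωB97M-V/def2-TZVP//B3LYP-D3(BJ)/def2-SVP, the gas phase; a barrier is measured from the separated molecules. The card's barriers have a median of 29.0 kcal/mol; eight of ten lie between 27.3 kcal/mol and 30.2 kcal/mol. Estimating each member by the median of all the others gives a mean absolute error of 1.0 kcal/mol, and 95% of the members come out within two kcal/mol. The card's estimate for this reaction, made without it, comes to 28.9 kcal/mol. The barrier that the calculation finds for this reaction is 30.0 kcal/mol. Among the card's barriers this one lies inside the span that holds eight of ten. The estimate stands 1.1 kcal/mol too low, which is about as large as the 1.0 kcal/mol that the card errs by on the mean. At the saddle point, O1-C5 measures 2.12 Å to 2.22 Å in eight of ten of the card's reactions, 2.18 Å by the card's estimate and 2.20 Å in the calculation; N3-C9 measures 1.98 Å to 2.07 Å in eight of ten of the card's reactions, 2.04 Å by the card's estimate and 2.02 Å in the calculation.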